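What can be read off this azide and this alkyne, and what do they become when they join?

Here is the step as drawn: `COC(=O)C[N:9]=[N+:1]=[N-:3].FC(F)C[C:8]#[CH:2]>>COC(=O)C[n:9]1[n:1][n:3][cH:2][c:8]1CC(F)F`.

As drawn, from left to right, this step is a 1,3-dipolar cycloaddition of an azide to an alkyne.

Start with the azide, `COC(=O)C[N:9]=[N+:1]=[N-:3]`. A methylene group stands on N9, and that methylene carries the methyl ester group. N1 is the central nitrogen of the azide and has a formal positive charge. N3 is the terminal nitrogen, with a formal negative charge and no substituent.

Now the alkyne, `[CH:2]#[C:8]CC(F)F`. C2 is its terminal carbon and bears one hydrogen. C8 is the internal carbon: a methylene group stands on it, and that methylene carries a carbon with two fluorine atoms.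

The product, `COC(=O)Cn1nncc1CC(F)F`, is a single molecule, a triazole: a ring of five atoms, three of them nitrogen and two of them carbon.

Two bonds form. N9-C8 forms between the substituted nitrogen and the internal alkyne carbon, and N3-C2 forms between the terminal nitrogen and the terminal alkyne carbon. The two methylene groups stand on adjacent ring atoms of the product. No atom pair loses its bond outright: C8-C2, drawn as a triple bond in the alkyne, is a ring bond of the triazole, and N1-N3 is a ring bond as well. The formal charges on N1 and N3 are gone in the product.

The class is one in which two molecules become one; a reaction energy here is the product side's energy less the reactant side's, taken between the separate, relaxed molecules of the two sides; energies, geometries and harmonic frequencies alike come from B3LYP-D3(BJ)/def2-SVP, gas phase. A correction of +5.3 kcal/mol leads from this step's reaction energy of -78.0 kcal/mol in electronic energy to -72.7 kcal/mol with zero-point energy. Every vibration keeps some energy even at absolute zero, its zero-point energy; one molecule made from two has more vibrations than the two had together. Leaving the class aside and counting all 22,029 computed steps in which two molecules become one, none larger than 28 non-hydrogen atoms, around a median of +4.5 kcal/mol, four in five of the corrections lie from +3.4 kcal/mol to +5.6 kcal/mol; for a step whose class is not counted, that gives: electronic reaction energy plus 4.5 kcal/mol, margin 1.1 kcal/mol. That margin comes from the classes counted, most of them cycloadditions, and holds less often outside them. Set apart as this class, 427 counted steps show a median correction of +4.9 kcal/mol, with +4.3 kcal/mol to +5.3 kcal/mol for four in five; this step's own correction lies at the upper end of that range. On a further step of the class the estimate of the reaction energy with zero-point energy is its electronic reaction energy plus 4.9 kcal/mol, give or take 0.6 kcal/mol, that range's farthest reach from its median; a margin here is on the correction alone, not on the reaction energy's own accuracy. The coarser rule, worked on this step, gives -73.5 kcal/mol where the calculation has -72.7 kcal/mol: 0.8 kcal/mol apart, inside the coarser rule's margin of 1.1 kcal/mol. The class's rule on this step: -78.0 kcal/mol plus 4.9 kcal/mol gives -73.1 kcal/mol, 0.4 kcal/mol from the computed -72.7 kcal/mol, inside the class's margin of 0.6 kcal/mol; of the two the class's rule lands nearer.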